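Take the ring of atoms in which the bonds change: at the saddle point of this reaction it has five members, and you find them all in the labelled scheme `FC(F)(F)[C:4]#[N+:8][O-:3].COC[C:9]#[N:5]>>COC[c:9]1[o:3][n:8][c:4](C(F)(F)F)[n:5]1`.

The step drawn here, read from left to right, is a 1,3-dipolar cycloaddition of a nitrile oxide to a nitrile.

Which molecule brings which atoms? The nitrile oxide `FC(F)(F)[C:4]#[N+:8][O-:3]` brings three of them in a row: C4, N8 and O3. C4 is joined to N8 by a triple bond and N8 to O3 by a single bond; N8 carries the formal positive charge and O3 the formal negative charge. What else sits on this chain? C4 carries a trifluoromethyl group, and O3 is a bare end with nothing further on it. The nitrile `COC[C:9]#[N:5]` brings the other two atoms, C9 and N5, joined by a triple bond. N5 is the bare end of that molecule, and C9 carries a methylene group, which in turn bears a methoxy group.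

What has to change between these atoms? Read the labels across the arrow. Two bonds form, both between the molecules: C4-N5 forms from the carbon of the nitrile oxide to the nitrogen of the nitrile, and O3-C9 forms from the oxygen of the nitrile oxide to the carbon of the nitrile. And the two triple bonds? C4-N8 drops to a double bond, and N5-C9 drops to a double bond. N8 and O3 stay bonded to each other, and no atom leaves.

What do you get? The product `COC[c:9]1[o:3][n:8][c:4](C(F)(F)F)[n:5]1` has a new five-membered ring of one oxygen, two nitrogens and two carbons, drawn with no formal charges; ring carbon C4 bears the trifluoromethyl group and ring carbon C9 the methoxymethyl group.

Counted from the separated molecules; in this class two molecules meet at the saddle point; all at B3LYP-D3(BJ)/def2-SVP, geometries and harmonic frequencies too, as ideal gases at 298.15 K and 1 atm each. Added here are the changes in zero-point energy and thermal enthalpy and the entropy term, which is minus the temperature times the change in entropy. This reaction's barrier: 8.9 kcal/mol in electronic energy, 21.9 kcal/mol in free energy; the correction is +13.0 kcal/mol. Two molecules become one unit at the saddle point, so free motion turns into vibration: the entropy term alone comes to +12.9 kcal/mol. In the 56 reactions counted for this class the median correction is +12.7 kcal/mol, four in five from +11.7 kcal/mol to +13.6 kcal/mol; here it lies inside that range. Among these reactions a correction of +12.7 kcal/mol brought the electronic barrier to the one in free energy, within a margin of 1.0 kcal/mol, in at least four cases in five. Here: 8.9 kcal/mol plus 12.7 kcal/mol makes 21.6 kcal/mol, against 21.9 kcal/mol computed: 0.3 kcal/mol apart, inside the margin.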